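Student: How close can a forecast made from the drawn structures alone come to the transition state of this proton shift?

The forecaster could see the two drawings, `N/[C:5]([NH:2]O)=[NH+:7]/[N-:3]O` and `N/[C:5](=[N:2]\O)[NH:7][NH:3]O`, the list of bonds that change, and the method that was to be used. It could see no energy, no length and no bond order. From the drawings anyone can read the following. The reactant carries a formal positive charge on N7 and a formal negative charge on N3, and these two atoms are bonded to each other. H2 sits on N2, and N2 is bonded to C5, which is bonded to N7. In the product no formal charge is left. N2-H2 breaks and N3-H2 forms. The atoms N2, C5, N7, N3 and H2 make up a ring of five atoms through which the hydrogen passes.

Now the reasoning. The forecaster reasoned that the hydroxyl group on N2 and the cationic neighbourhood should make H2 acidic. It reasoned that the anionic N3 should be strongly basic and eager for the proton. The forecaster argued that cancelling two opposite charges in an isolated molecule should be a strong driving force. All of this was expected to keep the barrier low. The forecaster thought that the ring of five atoms would still cost something, since the path of the hydrogen would be bent and the backbone would have to pinch. It therefore expected a barrier above nothing, though a low one. It also expected a transition state that comes early, with H2 still close to N2 and the new bond still long.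

Next, the calculation. The geometry of the saddle point comes out with lengths of 1.58 Å for N3-H2 and 1.15 Å for N2-H2 at the transition state. For reference, the donor bond begins as N2-H2 measuring 1.05 Å at the reactant end of the path, and the new bond ends as N3-H2 measuring 1.02 Å at the product end of the path. To judge how far each bond has gone, a convention is needed: charges are IAO charges and bond orders are Wiberg bond orders in the IAO basis, at B3LYP-D3(BJ)/def2-SVP. The calculation gives an N2-H2 bond order of 0.62 at the transition state and an N3-H2 bond order of 0.27. Counted as progress, on average the two forming and breaking bonds stand at 24% of their change in bond order. As for the sequence, along the path N2-H2 and N3-H2 change together.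

For the energies the convention is this: barriers are counted from the minimum at the reactant end of the path; unless something else is named they are given in electronic energy, in the gas phase, at ωB97M-V/def2-TZVP//B3LYP-D3(BJ)/def2-SVP. The calculation gives a 1.2 kcal/mol barrier in electronic energy above the minimum at the reactant end of the path at ωB97M-V/def2-TZVP//B3LYP-D3(BJ)/def2-SVP in the gas phase. Between the two ends it gives a reaction energy of -35.7 kcal/mol in electronic energy between the minima at the two ends of the path at ωB97M-V/def2-TZVP//B3LYP-D3(BJ)/def2-SVP in the gas phase.

Now the verdicts, one by one. On the look of the saddle point, the blind forecast that the transition state would be early holds: the transition state is early. On the bond that breaks, the blind forecast of 1.16 Å for N2-H2 at the transition state came out 0.01 Å too long, which counts as a hit. On the bond that forms, the forecast of 1.40 Å for N3-H2 came out 0.18 Å too short. On the energy, the blind forecast of 5.0 kcal/mol for the barrier in electronic energy above the minimum at the reactant end of the path at ωB97M-V/def2-TZVP//B3LYP-D3(BJ)/def2-SVP in the gas phase came out 3.8 kcal/mol too high.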